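What does "the barrier" of the step `C/[N:1]=[N+:5](\C)[N-:6]C(=O)CC#N.Cl[C:8]#[CH:4]>>C[N:1]1[N:5](C)[N:6](C(=O)CC#N)[CH:4]=[C:8]1Cl` amount to, once each kind of energy and each level is taken in turn?

In `C/[N:1]=[N+:5](\C)[N-:6]C(=O)CC#N`, N1 carries a methyl group, N5 carries a second methyl group and the formal positive charge, and N6 carries the formal negative charge and an acyl group that ends in a cyano group. In `Cl[C:8]#[CH:4]`, C8 carries the chlorine and C4 carries a hydrogen. Two bonds form, N1-C8 and N6-C4. N1-N5 drops to a single bond, and C8-C4 is drawn triple on the left and double on the right. The product `C[N:1]1[C:8](Cl)=[CH:4][N:6](C(=O)CC#N)[N:5]1C` holds a five-membered ring of N1, N5, N6, C4 and C8.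

The step drawn here, read from left to right, is a 1,3-dipolar cycloaddition of an azimine to an alkyne.

Two questions stand open: how high does the saddle point lie above the separated molecules, and how far does that height move with the kind of energy and with the level?

For all that comes next, the level is ωB97M-V/def2-TZVP//B3LYP-D3(BJ)/def2-SVP in the gas phase and the energies are given in electronic energy, unless something else is named; a barrier is counted from the separated molecules. On this footing the step has a barrier in electronic energy above the separated molecules at ωB97M-V/def2-TZVP//B3LYP-D3(BJ)/def2-SVP in the gas phase that comes to 11.5 kcal/mol.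

Now the kinds of energy, one after the other. The first correction brings a barrier in electronic energy with zero-point energy above the separated molecules at ωB97M-V/def2-TZVP//B3LYP-D3(BJ)/def2-SVP in the gas phase that comes to 12.3 kcal/mol. Then comes a barrier in enthalpy above the separated molecules at ωB97M-V/def2-TZVP//B3LYP-D3(BJ)/def2-SVP in the gas phase that comes to 11.7 kcal/mol. The step next carries a barrier in free energy (harmonic, 1 atm) above the separated molecules at ωB97M-V/def2-TZVP//B3LYP-D3(BJ)/def2-SVP in the gas phase that comes to 23.4 kcal/mol.

The treatment of low modes after Grimme gives each vibration an entropy between that of a harmonic oscillator and that of a free rotor, closer to the rotor the softer the vibration, while zero-point energy and enthalpy stay harmonic. This treatment gives a barrier in free energy (low modes after Grimme, 1 atm) above the separated molecules at ωB97M-V/def2-TZVP//B3LYP-D3(BJ)/def2-SVP in the gas phase that comes to 23.9 kcal/mol.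

The standard state is the last choice of this kind. With it the step has a barrier in free energy (harmonic, 1 M) above the separated molecules at ωB97M-V/def2-TZVP//B3LYP-D3(BJ)/def2-SVP in the gas phase that comes to 21.5 kcal/mol. Its counterpart with the low modes treated as above is a barrier in free energy (low modes after Grimme, 1 M) above the separated molecules at ωB97M-V/def2-TZVP//B3LYP-D3(BJ)/def2-SVP in the gas phase that comes to 22.1 kcal/mol.

What happens when the geometries stay and the level changes? On the geometries optimised at B3LYP-D3(BJ)/def2-SVP, the saddle point's and those of the minima on both sides, the barrier in electronic energy above the separated molecules in the gas phase comes to 5.9 kcal/mol at B3LYP-D3(BJ)/def2-SVP, 12.9 kcal/mol at B3LYP/6-31G(d), 9.8 kcal/mol at M06-2X/6-311+G(d,p), 11.7 kcal/mol at ωB97X-D/6-311+G(d,p) and 11.5 kcal/mol at ωB97M-V/def2-TZVP. Each level also stands at its own distance from the level of the optimisation. First, going from B3LYP-D3(BJ)/def2-SVP to B3LYP/6-31G(d)//B3LYP-D3(BJ)/def2-SVP, in electronic energy in the gas phase, raises the barrier, counted from the separated molecules, by 7.0 kcal/mol. Next, going from B3LYP-D3(BJ)/def2-SVP to M06-2X/6-311+G(d,p)//B3LYP-D3(BJ)/def2-SVP, in electronic energy in the gas phase, raises the barrier, counted from the separated molecules, by 3.9 kcal/mol. Then, going from B3LYP-D3(BJ)/def2-SVP to ωB97X-D/6-311+G(d,p)//B3LYP-D3(BJ)/def2-SVP, in electronic energy in the gas phase, raises the barrier, counted from the separated molecules, by 5.8 kcal/mol.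

The step leads to the ring. The path shows a -54.9 kcal/mol reaction energy in electronic energy between the minima at the two ends of the path at ωB97M-V/def2-TZVP//B3LYP-D3(BJ)/def2-SVP in the gas phase. The step has a -54.1 kcal/mol reaction energy in electronic energy between the minima at the two ends of the path at B3LYP-D3(BJ)/def2-SVP in the gas phase.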